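`CC(=O)c1ccc(/[N:9]=[CH:5]/[CH:3]=[N+:4]=[N-:6])cc1`

Which bonds have to be made and broken among N9, C5, C3, N4 and N6 in `CC(=O)c1ccc(/[N:9]=[CH:5]/[CH:3]=[N+:4]=[N-:6])cc1>>CC(=O)c1ccc(-[n:9]2[cH:5][cH:3][n:4][n:6]2)cc1`, and what barrier does the calculation give for this step? As drawn, from left to right, this step is a ring closure of an alpha-diazoimine to a 1,2,3-triazole. N9-N6 is the bond to be made, and it joins the two ends of the chain N9, C5, C3, N4, N6. No bond of that chain breaks as drawn; the chain closes on itself and its double bonds shift. In the reactant, N9 is an imine nitrogen. It carries a phenyl ring with an acetyl group at the para position, and it is double-bonded to C5. C5 bears one hydrogen and a single bond to C3. C3 bears one hydrogen and a double bond to N4, the central diazo nitrogen, which has the formal positive charge. N6 is the terminal diazo nitrogen, with the formal negative charge. The product has a neutral five-membered ring: N9-C5 and C3-N4 drop to single bonds, C5-C3 rises to a double bond, and N9 now bears the aryl ring, C5 and N6. Gas phase, electronic energies, barriers from the minimum at the reactant end of the path; the geometries come from B3LYP-D3(BJ)/def2-SVP. The barrier of this step: 12.1 kcal/mol at M06-2X/def2-TZVP; 9.8 kcal/mol at ωB97M-V/def2-TZVP; the move, -2.3 kcal/mol. That move has a median of -2.2 kcal/mol in its class (35 steps computed alike) and runs from -2.4 kcal/mol to -2.2 kcal/mol in eight of ten: this step lies inside that span. For a next step of this class computed alike, add the class's median to its barrier at M06-2X/def2-TZVP and allow 0.2 kcal/mol either way for the barrier at ωB97M-V/def2-TZVP: the sum lay that near in eight of ten or more of the steps counted. Taken as it is, this step's barrier at M06-2X/def2-TZVP misses the one at ωB97M-V/def2-TZVP by 2.3 kcal/mol; the sum with the median, 9.9 kcal/mol, is 0.1 kcal/mol off, within the allowance. This step does not belong to the 35 steps counted.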